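Two bonds have to be made in `C=CC[N+:8](=[CH2:9])[O-:6].C1CC1[CH:3]=[CH2:7]>>C=CC[N:8]1[CH2:9][CH2:7][C@@H:3](C2CC2)[O:6]1`, C9-C7 and O6-C3, and none has to be broken outright. C9-N8 drops to a single bond, and C7-C3 drops to a single bond. N8-O6 is drawn as a single bond on both sides of the arrow.

Three of the reacting atoms belong to the nitrone `C=CC[N+:8](=[CH2:9])[O-:6]`. In it, the methylene end C9 is doubly bonded to N8, N8 carries the formal positive charge, and O6 carries the formal negative charge. The other two belong to the alkene `[CH2:7]=[CH:3]C1CC1`, where C7 is the terminal methylene and C3 bears the cyclopropyl group. Which end of the one meets which end of the other? As drawn, C9 is joined to C7 and O6 to C3, so the oxygen ends up on the carbon that bears the cyclopropyl group.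

Now walk round the product `C=CC[N:8]1[CH2:9][CH2:7][C@@H:3](C2CC2)[O:6]1`: N8, C9, C7, C3, O6 and back to N8. This is a ring of five atoms, an isoxazolidine, and it is drawn with no formal charge on any atom. C3 is a stereocentre in this structure, with its configuration drawn.

Two groups stand outside the bond changes as drawn. The allyl group on N8 still has its carbon-carbon double bond in the product, and the three-membered ring on C3 stays intact. The whole reaction is therefore confined to the three atoms of the nitrone unit and the two atoms of the alkene unit. At the saddle point of this step these five reacting atoms form a ring, and its shape is endo. The next question is the height of that saddle point.

No structure was relaxed in a solvent: each number there rests on single points at the gas-phase geometries and is set against the gas phase; energies are electronic, at B3LYP-D3(BJ)/def2-SVP, the barrier counted from the complex of the two partners; 0.5 kcal/mol or less counts as about the same. For this step the calculation finds a barrier of 15.4 kcal/mol in the gas phase. Acetonitrile raises the barrier by 0.8 kcal/mol in the conductor-like model and raises it by 0.3 kcal/mol in SMD: the second counts as about the same as in the gas phase. Toluene raises the barrier by 0.4 kcal/mol in the conductor-like model and raises it by 0.2 kcal/mol in SMD: both count as about the same as in the gas phase. Between the two solvents in the conductor-like model the barrier differs by 0.4 kcal/mol, which counts as about the same. By charge is meant the IAO charge. The labelled atoms are C9 and O6 at the two ends of the nitrone unit, N8 between them, and C3 and C7 of the alkene, and at them C9-C7 and O6-C3 form, and C9-N8 and C7-C3 drop to single bonds. At the transition state the labelled atoms bear 0.29 e less charge, signs aside, than at the reactant end of the path. Of every 100 steps computed alike whose labelled atoms bear over 0.10 e less charge, signs aside, at the transition state, acetonitrile in the conductor-like model lowers the barrier in 31, leaves it about the same in 38 and raises it in 31: this step is one of the 31 with the higher barrier; in SMD acetonitrile leaves this step's barrier about the same.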